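The ring of atoms in which the bonds change has to be read off the reaction as drawn: `CC(=O)[C:6](C)=[N+:9]=[N-:5].C[C:3]#[C:7]c1ccco1>>CC(=O)[C@:6]1(C)[N:9]=[N:5][C:3](C)=[C:7]1c1ccco1`. The step drawn here, read from left to right, is a 1,3-dipolar cycloaddition of a diazo compound to an alkyne. Which atoms take part? At the saddle point the reacting atoms form a ring of five atoms: C6, N9, N5, C3 and C7. C6 carries a methyl group and the carbonyl group, C3 a methyl group, and C7 a furan ring. Two bonds form, C6-C7 and N5-C3. C6-N9 is drawn double on the left and single on the right, and C7-C3 is drawn triple on the left and double on the right. The shape of the saddle point is s-trans: the oxygen of the carbonyl group on C6 lies on the side of its bond to C6 away from the double bond C6-N9.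

What has to be known before a barrier can be weighed? The first thing is where the structures come from. The saddle point and the minima on both sides were optimised at B3LYP-D3(BJ)/def2-SVP, and every other level here is a single point on those geometries. Three questions are open. How high is the barrier at the geometry's own level? What is the reaction energy there? What do the other levels give for the same saddle point?

Unless something else is named, barriers are counted from the separated molecules and given in electronic energy, in the gas phase, at B3LYP-D3(BJ)/def2-SVP. How high, then, is the climb from the two separated molecules? The calculation gives a barrier that comes to 14.5 kcal/mol in electronic energy above the separated molecules at B3LYP-D3(BJ)/def2-SVP in the gas phase. The step itself comes with a reaction energy that comes to -50.3 kcal/mol in electronic energy between the separate, relaxed molecules of the two sides at B3LYP-D3(BJ)/def2-SVP in the gas phase.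

What does a sceptic ask next of that barrier? Taking one term away, the same saddle point stands at a barrier that comes to 25.1 kcal/mol in electronic energy above the separated molecules at B3LYP/def2-SVP//B3LYP-D3(BJ)/def2-SVP in the gas phase. On the same geometries, the step comes with a reaction energy that comes to -39.5 kcal/mol in electronic energy between the separate, relaxed molecules of the two sides at B3LYP/def2-SVP//B3LYP-D3(BJ)/def2-SVP in the gas phase. At B3LYP-D3(BJ)/def2-SVP, in electronic energy, the D3(BJ) dispersion term lowers the barrier, counted from the separated molecules, by 10.6 kcal/mol.

What happens with another functional on the same basis set? The answer is a barrier that comes to 17.6 kcal/mol in electronic energy above the separated molecules at ωB97X-D/def2-SVP//B3LYP-D3(BJ)/def2-SVP in the gas phase. For the step, the reply is a reaction energy that comes to -56.3 kcal/mol in electronic energy between the separate, relaxed molecules of the two sides at ωB97X-D/def2-SVP//B3LYP-D3(BJ)/def2-SVP in the gas phase. With B3LYP-D3(BJ)/def2-SVP as the reference, ωB97X-D/def2-SVP//B3LYP-D3(BJ)/def2-SVP gives a barrier, counted from the separated molecules, that is 3.1 kcal/mol higher, in electronic energy in the gas phase.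

One level remains, and it changes functional and basis set at once. What does it say of this saddle point? It yields a barrier that comes to 17.8 kcal/mol in electronic energy above the separated molecules at M06-2X/6-311+G(d,p)//B3LYP-D3(BJ)/def2-SVP in the gas phase. For the step, the calculation has a reaction energy that comes to -51.0 kcal/mol in electronic energy between the separate, relaxed molecules of the two sides at M06-2X/6-311+G(d,p)//B3LYP-D3(BJ)/def2-SVP in the gas phase. With B3LYP-D3(BJ)/def2-SVP as the reference, M06-2X/6-311+G(d,p)//B3LYP-D3(BJ)/def2-SVP gives a barrier, counted from the separated molecules, that is 3.3 kcal/mol higher, in electronic energy in the gas phase.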